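`c1ccc([N+:4](=[CH2:1])[O-:8])cc1.Fc1c(F)c(F)c([C:3]#[CH:2])c(F)c1F`

Read as drawn, C1 is a bare methylene end bonded to N4, and N4 carries a phenyl ring and the oxygen O8, with a formal positive charge on N4 and a formal negative charge on O8. The alkyne is terminal: C2 bears one hydrogen, and C3 bears a pentafluorophenyl ring. The step as drawn is `c1ccc([N+:4](=[CH2:1])[O-:8])cc1.Fc1c(F)c(F)c([C:3]#[CH:2])c(F)c1F>>Fc1c(F)c(F)c([C:3]2=[CH:2][O:8][N:4](c3ccccc3)[CH2:1]2)c(F)c1F`.

As drawn, from left to right, this step is a 1,3-dipolar cycloaddition of a nitrone to an alkyne.

Two bonds form, C1-C3 and O8-C2, while C1-N4 drops to a single bond and C2-C3 drops from a triple to a double bond. The product holds a ring of five atoms: C1, C3, C2, O8 and N4. The pentafluorophenyl ring stays on C3, and the phenyl ring stays on N4.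

From these structures the forecaster reasoned that the pentafluorophenyl group would draw electron density from the alkyne and should bring the barrier down. It reasoned that bending the alkyne would cost more than bending an alkene, and that the phenyl group on N4 would stabilise the nitrone somewhat. The forecaster judged that the electronic barrier would be the cost of distortion and partial bond formation alone. For the reaction energy, the forecaster reasoned that two new sigma bonds would replace one pi bond of the alkyne and the pi system of the nitrone. It thought that the weak pi bond of the alkyne would make an alkyne addition release more energy than an alkene addition. It expected the double bond of the product to stay conjugated with the pentafluorophenyl group.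

For the numbers that follow, here the level is ωB97M-V/def2-TZVP//B3LYP-D3(BJ)/def2-SVP in the gas phase, energies are told in electronic energy and a barrier is measured from the separated molecules, save where something else is named. The calculation places the saddle point at an 8.6 kcal/mol barrier above the separated molecules, in electronic energy at ωB97M-V/def2-TZVP//B3LYP-D3(BJ)/def2-SVP in the gas phase. As for this saddle point, the blind forecast of 13.0 kcal/mol for the barrier in electronic energy above the separated molecules at ωB97M-V/def2-TZVP//B3LYP-D3(BJ)/def2-SVP in the gas phase was 4.4 kcal/mol too high.

The same saddle point can be quoted in other kinds of energy. Next comes a 9.7 kcal/mol barrier above the separated molecules, in electronic energy with zero-point energy at ωB97M-V/def2-TZVP//B3LYP-D3(BJ)/def2-SVP in the gas phase. The enthalpy entry is a 9.4 kcal/mol barrier above the separated molecules, in enthalpy at ωB97M-V/def2-TZVP//B3LYP-D3(BJ)/def2-SVP in the gas phase. Free energy in its harmonic form gives a 21.4 kcal/mol barrier above the separated molecules, in free energy (harmonic, 1 atm) at ωB97M-V/def2-TZVP//B3LYP-D3(BJ)/def2-SVP in the gas phase. Treating the low modes after Grimme yields a 23.3 kcal/mol barrier above the separated molecules, in free energy (low modes after Grimme, 1 atm) at ωB97M-V/def2-TZVP//B3LYP-D3(BJ)/def2-SVP in the gas phase.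

The standard state of a free energy is the reference concentration assigned to each species: a fixed molarity for dissolved species, a fixed pressure for gases. With the standard state changed, the harmonic treatment stands at a 19.5 kcal/mol barrier above the separated molecules, in free energy (harmonic, 1 M) at ωB97M-V/def2-TZVP//B3LYP-D3(BJ)/def2-SVP in the gas phase. The Grimme treatment of the low modes then comes to a 21.4 kcal/mol barrier above the separated molecules, in free energy (low modes after Grimme, 1 M) at ωB97M-V/def2-TZVP//B3LYP-D3(BJ)/def2-SVP in the gas phase.

The other starting point is the complex that the two partners form. Counted from there, the computed value is a 17.4 kcal/mol barrier above the complex of the two partners, in electronic energy at ωB97M-V/def2-TZVP//B3LYP-D3(BJ)/def2-SVP in the gas phase. The matching free-energy entry is an 18.4 kcal/mol barrier above the complex of the two partners, in free energy (harmonic, 1 M) at ωB97M-V/def2-TZVP//B3LYP-D3(BJ)/def2-SVP in the gas phase.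

The two zeros can also be set against each other in one figure. Counted from the complex of the two partners the barrier in electronic energy at B3LYP-D3(BJ)/def2-SVP in the gas phase is 11.8 kcal/mol higher than counted from the separated molecules. The depth of the complex is no sharp number here: in a double-zeta basis close partners borrow each other's basis functions, and that lowers both the complex and the transition state by a few kcal/mol against the separated molecules.

The path ends with a reaction energy of -46.7 kcal/mol between the minima at the two ends of the path, in electronic energy at ωB97M-V/def2-TZVP//B3LYP-D3(BJ)/def2-SVP in the gas phase. The calculation also has a reaction energy of -55.0 kcal/mol between the separate, relaxed molecules of the two sides, in electronic energy at ωB97M-V/def2-TZVP//B3LYP-D3(BJ)/def2-SVP in the gas phase. The blind forecast of -31.0 kcal/mol for the reaction energy in electronic energy between the separate, relaxed molecules of the two sides at ωB97M-V/def2-TZVP//B3LYP-D3(BJ)/def2-SVP in the gas phase was 24.0 kcal/mol too high.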